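`FC(F)[C:2]1=[CH:8][C@@H:4](c2ccccc2)[N:1]=[N:6][CH2:7]1>>FC(F)[C:2](/[CH:8]=[CH:4]\c1ccccc1)=[CH2:7].[N:1]#[N:6]`

`COC(=O)O[C:2]1=[CH:8][C@H:4](c2ccccc2)[N:1]=[N:6][CH2:7]1>>COC(=O)O[C:2](/[CH:8]=[CH:4]\c1ccccc1)=[CH2:7].[N:1]#[N:6]`

The two reactions shown share their class: either one, taken from left to right as drawn, is a retro-Diels-Alder loss of dinitrogen from a 3,6-dihydropyridazine to a diene.

The group on C2 is what changes from one reaction to the other: the difluoromethyl member has a difluoromethyl group there, and the methoxycarbonyloxy member has a methoxycarbonyloxy group, attached to C2 through an oxygen. The left-hand side of each reaction is one molecule, a six-membered ring running C2, C8, C4, N1, N6, C7 and back to C2. C2 and C8 are doubly bonded, as are N1 and N6; C4 carries a phenyl group and one hydrogen, and C7 is a methylene. The right-hand side of each is two molecules: dinitrogen, made of N1 and N6, and an open chain C7, C2, C8, C4 with the phenyl group at its C4 end.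

The bond changes are the same for both members. C4-N1 breaks and C7-N6 breaks, which opens the ring. N6-N1 rises to a triple bond. C4-C8 rises to a double bond, C2-C7 rises to a double bond, and C8-C2 drops to a single bond.

On the left-hand side, the changed group sits on a ring carbon whose bonds to C7 and C8 both change, and it stands next to C7, the carbon that carries the breaking C7-N6 bond. On the right-hand side, it sits on C2, an inner carbon of the chain, with a double bond to C7 and a single bond to C8.

The same structures, those optimised at B3LYP-D3(BJ)/def2-SVP, are used at both levels; the four reaction energies are electronic energies, computed for the gas phase; reaction energies are ranked with their signs, the more negative being the lower, and not ranked at 1.0 kcal/mol or less apart; either member's reaction energy is a difference between the separate, relaxed molecules of the two sides: right-hand side less left-hand side.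

The difluoromethyl member has a reaction energy of -36.0 kcal/mol at M06-2X/def2-TZVP, the methoxycarbonyloxy member one of -37.7 kcal/mol: a difference of 1.7 kcal/mol, and the methoxycarbonyloxy member lies lower.

At ωB97M-V/def2-TZVP the difluoromethyl member shows a reaction energy of -34.9 kcal/mol, the methoxycarbonyloxy member one of -36.2 kcal/mol; the difference comes to 1.3 kcal/mol, and the lower value belongs to the methoxycarbonyloxy member.

Run the methoxycarbonyloxy member's reaction forwards and the difluoromethyl member's backwards, on paper: the energy of that exchange is the methoxycarbonyloxy member's reaction energy less the difluoromethyl member's.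

The difluoromethyl member's reaction energy shifts by +1.1 kcal/mol between M06-2X/def2-TZVP and ωB97M-V/def2-TZVP; the methoxycarbonyloxy member's shifts by +1.5 kcal/mol; the difference reads -1.7 kcal/mol at M06-2X/def2-TZVP and -1.3 kcal/mol at ωB97M-V/def2-TZVP and so changes by 0.4 kcal/mol.

Within the class (315 counted pairs from 253 reactions), a pair's difference changes by a median of 0.3 kcal/mol, against 1.2 kcal/mol for a reaction energy alone, both as sizes; in eight pairs out of ten the change is 0.6 kcal/mol or less; a lower member is named at M06-2X/def2-TZVP in 227 pairs; at ωB97M-V/def2-TZVP that member stays lower in 211, gives way in none, and the call is too close in 16; this pair was itself counted for the class.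

On a further pair from this class, the difference at ωB97M-V/def2-TZVP can be put equal to the one at M06-2X/def2-TZVP, a rule that is off by 0.6 kcal/mol or less eight times out of ten; the ranking is kept in 211 of 227 ranked pairs; for a single reaction energy the median shift is 1.2 kcal/mol: at least twice a difference's 0.3 kcal/mol; whether either level is right in itself, these counts do not say.

The rule, applied to this pair, misses by 0.4 kcal/mol, within the 0.6 kcal/mol allowed; at M06-2X/def2-TZVP as at ωB97M-V/def2-TZVP, the lower reaction energy belongs to the methoxycarbonyloxy member.

How often such an estimate holds was counted on some computed cases of the class; for further cases it may hold less often.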